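What can be read off the drawings alone? In `N[c:7]1[n:2][n:9][o:6][cH:5]1` an amino group sits on C7, and in `C[c:7]1[n:2][n:9][o:6][cH:5]1` a methyl group takes that place; nothing else differs. The ring has five atoms. C7-N2 breaks and C5-O6 breaks, as `N[c:7]1[n:2][n:9][o:6][cH:5]1>>N[C:7]#[CH:5].[N+:9](=[N-:2])=[O:6]` shows, leaving an alkyne and a triatomic fragment of two nitrogens and one oxygen. The varied group therefore stands directly on an atom that gives up a ring bond.

What would one expect from that? The forecaster reasoned that C7 would turn partly positive as its bond to nitrogen stretches. It reasoned that the lone pair of the amino group could feed this carbon and should weaken the ring bond beforehand. The methyl group was expected to offer little of that help. The forecaster judged the amino group's support of the starting ring to be the lesser effect. It therefore expected the amino ring to come apart with the lower barrier, by a moderate margin.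

Which convention do the energies obey? Here barriers are counted from the minimum at the reactant end of the path; unless something else is named they are given in electronic energy, in the gas phase, at ωB97M-V/def2-TZVP//B3LYP-D3(BJ)/def2-SVP. At this level of theory the barrier of the amino member and that of the methyl member lie 0.6 kcal/mol apart, which counts as about the same. On the ranking: the forecast that the amino member would have the lower barrier does not hold: the barrier for the methyl member, 73.7 kcal/mol, and that for the amino member, 74.3 kcal/mol, are about the same. On the margin: the forecast of 3.0 kcal/mol for the gap by which the amino member would lie below the other came out 3.6 kcal/mol too large.

Now the two saddle points. A word on terms is needed beforehand: by bond order is meant the Wiberg bond order in the IAO basis, by charge the IAO charge, at B3LYP-D3(BJ)/def2-SVP. The group stands on C7. Does C7 carry the charge that was pictured? The calculation gives that the charge on C7 at the transition state of the amino member, 0.07 e, is more positive than that at the transition state of the methyl member, -0.01 e. What of its neighbour in the coming alkyne? At this level the charge on C5 at the transition state of the methyl member, -0.17 e, is more positive than that at the transition state of the amino member, -0.26 e. How long are the two breaking bonds? For the carbon-oxygen bond the calculation gives that C5-O6 at the transition state of the amino member, 2.16 Å, is longer than that bond at the transition state of the methyl member, 2.11 Å. For the remaining quantities, the two members are about the same in the C7-N2 distance, the charge on O6 and the charge on N2, all at the transition state. Where along the path do the saddle points lie? By the calculation, the transition state is late in both members. And where does the step end? At this level the reaction energy in electronic energy between the minima at the two ends of the path at ωB97M-V/def2-TZVP//B3LYP-D3(BJ)/def2-SVP in the gas phase for the methyl member, 41.9 kcal/mol, is lower than that for the amino member, 43.6 kcal/mol.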